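Question: which bonds change in `Cl[C:7](/[CH:3]=[CH:6]\[CH:4]=[CH2:8])=[CH2:9]>>Cl[C:7]1=[CH:3][CH:6]=[CH:4][CH2:8][CH2:9]1`, and how high is the barrier of this step?

Answer: the chlorine sits on C7, an inner carbon of the chain, and C7 is the direct neighbour of the methylene end C9. The other end of the chain, C8, is a methylene group as well, and its neighbour C4 carries one hydrogen, as do C3 and C6. The chlorine stands on neither of the two carbons at the chain ends. Read along the chain, the reactant has three double bonds, C7-C9, C6-C3 and C8-C4, joined by the two single bonds C3-C7 and C4-C6. C7 and C4 stand cis across the C6-C3 double bond as drawn, so a ring can close between the two chain ends, C8 and C9. The product as drawn is a six-membered ring with two double bonds joined by one single bond, and with two methylene carbons side by side.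

Now the bonds, read off the two drawings. C8-C9 forms, and it is the one new bond of the step; nothing breaks. Each double bond of the chain gives way: C8-C4 drops to a single bond, C6-C3 drops to a single bond and C7-C9 drops to a single bond. The two single bonds of the chain take their place: C4-C6 rises to a double bond and C3-C7 rises to a double bond. The double bonds therefore move one place along the chain, and three double bonds become two double bonds and the new ring bond. No hydrogen changes its carbon, and C8 and C9 are methylene groups on both sides of the arrow. C7 keeps its chlorine and, in the product, stands in the double bond to C3 with C9 as its ring neighbour.

No structure was relaxed in a solvent: each number there rests on single points at the gas-phase geometries and is set against the gas phase; energies are electronic, at B3LYP-D3(BJ)/def2-SVP, the barrier counted from the minimum at the reactant end of the path; 0.5 kcal/mol or less counts as about the same. For this closure the calculation finds a barrier of 19.6 kcal/mol in the gas phase. For acetonitrile, the conductor-like model lowers the barrier by 0.4 kcal/mol; SMD lowers it by 0.9 kcal/mol: the first counts as about the same as in the gas phase. For toluene, the conductor-like model lowers the barrier by 0.2 kcal/mol; SMD lowers it by 0.7 kcal/mol: the first counts as about the same as in the gas phase. Acetonitrile and toluene leave the barrier about where the other does, 0.2 kcal/mol apart, both in the conductor-like model. Charges are IAO charges. The labelled atoms are the chain carbons as drawn, C7, C3, C6, C4, C8 and C9, and at them C8-C9 forms, C4-C6 and C3-C7 rise to double bonds, and C8-C4, C6-C3 and C7-C9 drop to single bonds. Signs aside, the labelled atoms bear about as much charge at the transition state as at the reactant end of the path. Take 100 steps computed alike whose labelled atoms bear about as much charge, signs aside, at the transition state: acetonitrile in the conductor-like model lowers the barrier in 48 of them, leaves it about the same in 35 and raises it in 17; this step is among the 35 with about the same barrier; in SMD acetonitrile lowers this step's barrier.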